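`c1(-c2[c:8]([C:7]#N)[c:9](-[c:6]3[c:10](ccc[cH:2]3)[C:3]#N)[c:1]3c([CH3:4])nn(-c4ccccc4)c3n2)ccc(CC)cc1`

How high is the barrier to carrying the benzene ring past the fused bicycle about C9-C6? The structure is this: `c1(-c2[c:8]([C:7]#N)[c:9](-[c:6]3[c:10](ccc[cH:2]3)[C:3]#N)[c:1]3c([CH3:4])nn(-c4ccccc4)c3n2)ccc(CC)cc1`. C9 sits in the pyridine ring of the bicycle, and that ring shares an edge with a pyrazole ring bearing a phenyl group on nitrogen and a methyl group at the carbon next to C1. The pyridine ring also carries an ethylphenyl group at the carbon beside C8, while C6 belongs to a benzene ring. The moving part is the bond C9-C6. The step is a biaryl-type turn through the plane. The motion leaves every bond in place, and start and end are drawn alike. Behind both geometries and energies stands a neural network potential, OrbMol v2. Around C9-C6, C1 belongs to a fused ring, C8 bears a cyano group, C10 bears a cyano group and C2 bears a hydrogen. In the flat form C1 lines up with C2, and C8 with C10.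

The forecaster weighed every position flanking the bond. In the flat form the forecaster saw the pair of nitriles lying side by side across C8 and C10, with their dipoles running almost parallel and their negative ends together, while H2 pushed into the methyl group near C1, and so judged both edges congested at once. Nitriles were slim, the forecaster reasoned, and they could bend outward as the bonds at C8 and C10 splayed, while the five-membered ring opened the angle at the fusion, which moved the methyl group away and softened the contact with H2. The forecaster accordingly treated the system as a heavily ortho-substituted biaryl with one slender pair, and placed the barrier as substantial yet below that of bulkier analogues, with the central bond stretching and the rings buckling in the flat form. For the start, the forecaster found no conjugation strong enough to compete and set the rings near perpendicular, with a slight tilt that let the nitriles separate and eased the methyl contact.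

The energies come next. Counting starts at the starting form, in gas-phase electronic energy, unless noted. The computation finds a 31.2 kcal/mol barrier in electronic energy, alongside a barrier of 32.7 kcal/mol in free energy at 298 K, low modes after Grimme. The barrier comes from one starting conformer. The guess of 23.0 kcal/mol for the barrier in electronic energy ended up 8.2 kcal/mol too low. The potential imitates ωB97M-V with def2-TZVPD. The end minus the start is 0.2 kcal/mol in electronic energy, too little to call one the lower. In free energy at 298 K the end lies at 0.0 kcal/mol against the start.

The path runs through the alignment described above. A second flat form, C1 beside C10, was left out. Each edge of the passage carries its own contact. On the edge where C1 faces C2, the closest contact at the saddle point is H4···H2 at 2.14 Å. At the saddle point, where C8 meets C10, C7···C3 is down to 2.76 Å. The framework around the moving bond answers in its angle and its length. The angle C8-C9-C6 passes from 121° in the first minimum to 127° at the saddle and to 121° in the second minimum. In the first minimum C9-C6 is 1.49 Å, at the saddle point 1.50 Å, in the second minimum 1.49 Å. The turn itself is read from the dihedral angles. At the transition state the dihedral angle C1-C9-C6-C10 comes to 169°. The twist about C9-C6 goes from about 70° in the first minimum to 16° in the transition state and to about 70° in the second minimum. On the twist at the start the forecaster offered 80°, which is about 10° too wide.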